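We start with the bonds to be made and broken, reading them off the board: `C[CH2:7][OH:6].CCOC[CH:3]=[O:2]>>C[CH:7]=[O:6].CCOC[CH2:3][OH:2]`. H7-C3 and H6-O2 form, while H7-C7 and O6-H6 break. C7 and O6 each give up a hydrogen, and C3 and O2 each take one up. On the left-hand partner, C7-O6 rises to a double bond; on the other, C3-O2 drops to a single bond.

As drawn, from left to right, this step is an uncatalysed transfer of two hydrogens from an alcohol to a carbonyl group.

So we have one saddle point between these two pairs of molecules, and we can ask two plain questions. How high is it? And when somebody quotes "the barrier", which quantity do they mean? Let us fix our reference before we write anything down: unless something else is named, an energy here is an electronic energy at ωB97M-V/def2-TZVP on geometries from B3LYP-D3(BJ)/def2-SVP in the gas phase and a barrier is counted from the separated molecules.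

From that starting point, the calculation gives a 26.8 kcal/mol barrier in electronic energy above the separated molecules at ωB97M-V/def2-TZVP//B3LYP-D3(BJ)/def2-SVP in the gas phase. Now we walk along the kinds of energy, one at a time, and keep the saddle point where it is. With the zero-point term included, we write a 24.8 kcal/mol barrier in electronic energy with zero-point energy above the separated molecules at ωB97M-V/def2-TZVP//B3LYP-D3(BJ)/def2-SVP in the gas phase. Moving on to enthalpy, we arrive at a 23.7 kcal/mol barrier in enthalpy above the separated molecules at ωB97M-V/def2-TZVP//B3LYP-D3(BJ)/def2-SVP in the gas phase. The next entry on the board is free energy, where we find a 37.1 kcal/mol barrier in free energy (harmonic, 1 atm) above the separated molecules at ωB97M-V/def2-TZVP//B3LYP-D3(BJ)/def2-SVP in the gas phase.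

That entry treats each vibration as harmonic, so what changes if the soft ones are handled differently? The treatment of low modes after Grimme places each vibration's entropy between that of a harmonic oscillator and that of a free rotor, closer to the rotor the softer the vibration, and leaves zero-point energy and enthalpy harmonic. Under that treatment the saddle point carries a 37.7 kcal/mol barrier in free energy (low modes after Grimme, 1 atm) above the separated molecules at ωB97M-V/def2-TZVP//B3LYP-D3(BJ)/def2-SVP in the gas phase.

One choice remains on our board, the standard state. Returning to harmonic modes, we note a 35.3 kcal/mol barrier in free energy (harmonic, 1 M) above the separated molecules at ωB97M-V/def2-TZVP//B3LYP-D3(BJ)/def2-SVP in the gas phase. With the Grimme treatment once again, our entry is a 35.8 kcal/mol barrier in free energy (low modes after Grimme, 1 M) above the separated molecules at ωB97M-V/def2-TZVP//B3LYP-D3(BJ)/def2-SVP in the gas phase.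

And where does the step lead? The geometry method alone finds a reaction energy of -2.6 kcal/mol in electronic energy between the minima at the two ends of the path at B3LYP-D3(BJ)/def2-SVP in the gas phase. The path ends with a reaction energy of -2.3 kcal/mol in electronic energy between the minima at the two ends of the path at ωB97M-V/def2-TZVP//B3LYP-D3(BJ)/def2-SVP in the gas phase.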